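`C/[N:5]=[C:2](C)\[C:4](N)=[CH:1]/N`

Amino groups sit on C1 and C4, methyl groups on N5 and C2, in the step `C/[N:5]=[C:2](C)\[C:4](N)=[CH:1]/N>>C[N:5]1[C:2](C)=[C:4](N)[C@@H:1]1N`. The steps of its class are taken from two public data sets and computed anew: those in which the same pattern of bonds between the same elements forms, breaks and changes in order. The reactant is an open chain running N5, C2, C4, C1, with those four groups on it. It has two double bonds, one between N5 and C2 and one between C4 and C1, and a single bond between C2 and C4. C1 is the carbon end of the chain: beyond its amino group it carries one hydrogen. N5 is the nitrogen end and carries its methyl group. C2 and C4 carry no hydrogen. Nothing in the drawing bears a formal charge on either side, and the two sides are isomers. The two amino nitrogens and the two methyl carbons keep the bonds they have.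

The step joins the two ends of the chain. C1-N5 forms, the one new bond between atoms, and no bond breaks. The other three bonds of the chain change order: C4-C1 drops to a single bond, C4-C2 rises to a double bond, and C2-N5 drops to a single bond. At the saddle point the reacting atoms form a four-membered ring.

The product is a four-membered ring of one nitrogen and three carbons. N5 now bears its methyl group, C2 and C1. C1 now bears a hydrogen, an amino group, N5 and C4, four different groups, and is drawn as a stereocentre. C2 and C4 share the ring's double bond, with the methyl group on C2 and the amino group on C4.

On geometries from B3LYP-D3(BJ)/def2-SVP throughout: electronic energies in the gas phase, with barriers from the minimum at the reactant end of the path. The barrier of this step: 60.0 kcal/mol at M06-2X/def2-TZVP; 57.8 kcal/mol at ωB97M-V/def2-TZVP; the move, -2.2 kcal/mol. That move has a median of -1.6 kcal/mol in its class (261 steps computed alike) and runs from -2.2 kcal/mol to -1.2 kcal/mol in eight of ten: this step lies at the lower edge of that span. A next step of this class computed alike: its barrier at M06-2X/def2-TZVP plus the class's median, give or take 0.6 kcal/mol, is what to expect at ωB97M-V/def2-TZVP: it held in eight of ten or more of these steps. This step's own sum, 58.4 kcal/mol, misses its barrier at ωB97M-V/def2-TZVP by 0.6 kcal/mol: within the allowance; with nothing added the two barriers lie 2.2 kcal/mol apart; this step is one of the 261 steps counted.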